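The path begins at its reactant end, before any bond has started to change. The step as drawn is `COC(=O)O[C@H]1C[C@@H:1]2[CH:8]=[C:4](C(=O)OC)[C@H:3]1[O:6][C:5]2=O>>COC(=O)O[C@H]1C[CH:1]=[CH:8][C:4](C(=O)OC)=[CH:3]1.O=[C:5]=[O:6]`. As drawn, from left to right, this step is a retro-Diels-Alder loss of carbon dioxide from the bicyclic adduct of a 2-pyrone and an alkene.

The reactant is built on a six-membered carbocycle, and a lactone bridge of two atoms spans that ring. Going round the carbocycle from the carbon that carries the methyl carbonate group, the atoms are a ring methylene, then C1, C8, C4 and C3, and C3 closes the ring back to the carbonate-bearing carbon. The bridge runs from C3 through O6 to C5 and on to C1, and C5 also carries a carbonyl oxygen. C1 and C3 are the two bridgehead carbons, each with one hydrogen. C8-C4 is the one carbon-carbon double bond of the reactant; C8 carries a hydrogen, and C4 carries a methyl ester group.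

Two bonds break in this step, and none forms as drawn: C1-C5 breaks and C3-O6 breaks. These are the two bonds that tie the bridge to the carbocycle, so C5 and O6 leave the ring as one unit, with the carbonyl oxygen still on C5, and that unit is carbon dioxide. O6-C5 rises to a double bond. In the ring left behind, C8-C4 drops to a single bond, C1-C8 rises to a double bond and C4-C3 rises to a double bond. The product ring is a cyclohexadiene, with the chain C1, C8, C4, C3 as its diene.

Next to the reacting atoms stand the remaining ring members. C1 has the ring methylene as its neighbour, and C3 has the carbon with the methyl carbonate group as its neighbour. These two saturated ring atoms link C3 to C1 on the far side of the ring, and neither changes a bond as drawn. The methyl carbonate group stays on its carbon in the product. The methyl ester group stays on C4, an inner carbon of the new diene, with C1 and C3 as the end carbons of that diene.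

How far a bond has come means the share that it has made of its change in Wiberg bond order between the path's two ends; energies are electronic, at B3LYP-D3(BJ)/def2-SVP, in the gas phase, counted from the minimum at the reactant end of the path. This step's barrier is 32.8 kcal/mol and its reaction energy -11.2 kcal/mol. At the saddle point C1-C5 measures 1.86 Å (bond order 0.52) and C3-O6 measures 2.10 Å (bond order 0.30). There the two breaking bonds have come 56% of their way on the mean; in its class, 246 steps computed alike, the median is 54% and eight of ten lie between 53% and 55%: this step lies at the upper edge of that span, within a point of its end. Cut in two at their median reaction energy, -9.5 kcal/mol, these steps stand so: the more downhill half has its saddle points at a median of 54%, the other half at 54%: within a point of each other: in this class the two halves do not part; this step is of the more downhill half. Over 167 classes computed alike the classes' saddle points lie at a median of 26% in the most downhill third of the classes, by their median reaction energies (-107.9 kcal/mol to -35.0 kcal/mol), of 39% in the middle third and of 51% in the third at the uphill end (-7.8 kcal/mol to +38.4 kcal/mol); this step's class, at -9.5 kcal/mol, stands in the middle third; for related steps textbooks know this direction, the more downhill the earlier the saddle point, as the Hammond postulate. In 0 of every 100 steps of this step's class the bond that stands in C1-C5's place is further along at the saddle point than the one in C3-O6's, in 100 the other way round; in 0 the two are level or no call can be made; in this step C3-O6 is the further along. Eight of ten or more of the steps of this step's class keep within one point of its median; allow for as much on a next step of the class.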